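I begin with the drawing: `CC(C)C/[CH:8]=[CH:7]/[O:4][CH2:9][C:6]#[CH:5]>>CC(C)C[C@@H:8]([CH:5]=[C:6]=[CH2:9])[CH:7]=[O:4]`. C8 carries an isobutyl group and one hydrogen. C7 is its double-bond partner and holds O4. O4 leads to the methylene carbon C9. C9 is bonded to the alkyne carbon C6, and C5 is the alkyne's terminal carbon. I can commit to the bonds that must change. C8-C5 forms. O4-C9 breaks. C7-O4 rises to a double bond, C9-C6 rises to a double bond, C5-C6 drops from a triple to a double bond, and C8-C7 drops to a single bond. At the transition state the reacting atoms form a ring of six atoms.

As drawn, from left to right, this step is a propargyl Claisen-type [3,3]-sigmatropic rearrangement to an allene.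

The forecaster reasoned that the isobutyl group on C8 would raise the barrier. It reasoned that the linear alkyne would have to bend toward the forming bond. Both effects were expected to push the barrier up. The forecaster reasoned that trading a carbon-oxygen single bond and a carbon-carbon pi bond for a carbon-oxygen double bond and a carbon-carbon single bond should pay strongly. The forecaster expected the allene to give some of that back.

Now I need the height of the climb. Unless something else is named, an energy here is an electronic energy at ωB97M-V/def2-TZVP on geometries from B3LYP-D3(BJ)/def2-SVP in the gas phase, and a barrier is counted from the reactant at its lowest located minimum. For this saddle point the calculation arrives at a barrier in electronic energy above the reactant at its lowest located minimum at ωB97M-V/def2-TZVP//B3LYP-D3(BJ)/def2-SVP in the gas phase that comes to 31.1 kcal/mol. The blind forecast of 30.0 kcal/mol for the barrier in electronic energy above the reactant at its lowest located minimum at ωB97M-V/def2-TZVP//B3LYP-D3(BJ)/def2-SVP in the gas phase lies 1.1 kcal/mol under the calculated value and counts as a hit.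

That is one kind of energy, and I move to the next. With the zero-point term I have a barrier in electronic energy with zero-point energy above the reactant at its lowest located minimum at ωB97M-V/def2-TZVP//B3LYP-D3(BJ)/def2-SVP in the gas phase that comes to 29.3 kcal/mol. Enthalpy comes next, with a barrier in enthalpy above the reactant at its lowest located minimum at ωB97M-V/def2-TZVP//B3LYP-D3(BJ)/def2-SVP in the gas phase that comes to 28.9 kcal/mol. Then I write down a barrier in free energy (harmonic, 1 atm) above the reactant at its lowest located minimum at ωB97M-V/def2-TZVP//B3LYP-D3(BJ)/def2-SVP in the gas phase that comes to 30.1 kcal/mol.

The soft vibrations need a word. The treatment of low modes after Grimme gives each vibration an entropy between that of a harmonic oscillator and that of a free rotor, closer to the rotor the softer the vibration, while zero-point energy and enthalpy stay harmonic. With that treatment I note a barrier in free energy (low modes after Grimme, 1 atm) above the reactant at its lowest located minimum at ωB97M-V/def2-TZVP//B3LYP-D3(BJ)/def2-SVP in the gas phase that comes to 29.8 kcal/mol.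

The standard state is the last choice of this kind. The harmonic treatment now has a barrier in free energy (harmonic, 1 M) above the reactant at its lowest located minimum at ωB97M-V/def2-TZVP//B3LYP-D3(BJ)/def2-SVP in the gas phase that comes to 30.1 kcal/mol. The low-mode treatment has a barrier in free energy (low modes after Grimme, 1 M) above the reactant at its lowest located minimum at ωB97M-V/def2-TZVP//B3LYP-D3(BJ)/def2-SVP in the gas phase that comes to 29.8 kcal/mol.

Next I keep the geometries and swap the method. On the geometries optimised at B3LYP-D3(BJ)/def2-SVP, the saddle point's and those of the minima on both sides, the barrier in electronic energy above the reactant at its lowest located minimum in the gas phase comes to 26.9 kcal/mol at B3LYP-D3(BJ)/def2-SVP, 31.2 kcal/mol at M06-2X/6-311+G(d,p), 31.1 kcal/mol at M06-2X/6-31G(d) and 31.1 kcal/mol at ωB97M-V/def2-TZVP. Two shifts stand beside that. In electronic energy in the gas phase, the change from B3LYP-D3(BJ)/def2-SVP to M06-2X/6-31G(d)//B3LYP-D3(BJ)/def2-SVP raises the barrier, counted from the reactant at its lowest located minimum, by 4.2 kcal/mol. In electronic energy in the gas phase, the change from B3LYP-D3(BJ)/def2-SVP to M06-2X/6-311+G(d,p)//B3LYP-D3(BJ)/def2-SVP raises the barrier, counted from the reactant at its lowest located minimum, by 4.3 kcal/mol.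

Continuum solvent comes last, and I go through the four settings in turn. Going from the gas phase to a conductor-like polarizable continuum model of toluene at B3LYP-D3(BJ)/def2-SVP, in electronic energy, moves the barrier, counted from the reactant at its lowest located minimum, by 0.0 kcal/mol, which counts as about the same. Going from the gas phase to the SMD (solvation model based on density) continuum model of toluene at B3LYP-D3(BJ)/def2-SVP, in electronic energy, moves the barrier, counted from the reactant at its lowest located minimum, by 0.4 kcal/mol, which counts as about the same. Going from the gas phase to a conductor-like polarizable continuum model of acetonitrile at B3LYP-D3(BJ)/def2-SVP, in electronic energy, moves the barrier, counted from the reactant at its lowest located minimum, by 0.0 kcal/mol, which counts as about the same. Going from the gas phase to the SMD (solvation model based on density) continuum model of acetonitrile at B3LYP-D3(BJ)/def2-SVP, in electronic energy, moves the barrier, counted from the reactant at its lowest located minimum, by 0.2 kcal/mol, which counts as about the same.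

Where does the step lead? The path closes with a reaction energy of -21.5 kcal/mol in electronic energy between the minima at the two ends of the path at ωB97M-V/def2-TZVP//B3LYP-D3(BJ)/def2-SVP in the gas phase. The geometry's own method has a reaction energy of -22.6 kcal/mol in electronic energy between the minima at the two ends of the path at B3LYP-D3(BJ)/def2-SVP in the gas phase. I also note a reaction energy of -21.6 kcal/mol in electronic energy between the separate, relaxed molecules of the two sides at ωB97M-V/def2-TZVP//B3LYP-D3(BJ)/def2-SVP in the gas phase. The blind forecast of -14.0 kcal/mol for the reaction energy in electronic energy between the separate, relaxed molecules of the two sides at ωB97M-V/def2-TZVP//B3LYP-D3(BJ)/def2-SVP in the gas phase lies 7.6 kcal/mol over the calculated value.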